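How far have the two new bonds come at the saddle point of this step, and how high does that saddle point lie? The step as drawn is `C[N-:7][N+:4]#[C:6]C1CC1.FC(F)(F)[C:5]#[N:9]>>C[n:7]1[n:4][c:6](C2CC2)[n:9][c:5]1C(F)(F)F`. As drawn, from left to right, this step is a 1,3-dipolar cycloaddition of a nitrile imine to a cyano group. Here partner A is `C[N-:7][N+:4]#[C:6]C1CC1`, which bears N4, C6 and N7, and partner B is `[N:9]#[C:5]C(F)(F)F`, which bears C5 and N9.

The answer starts from the structures. Partner A is a chain of N7, N4 and C6: N7 carries a methyl group, C6 carries a cyclopropyl group, and C6-N4 is drawn as a triple bond. Partner B carries a trifluoromethyl group on C5, and N9-C5 is drawn as a triple bond. Two bonds form, C6-N9 and N7-C5. The product holds a five-membered ring of three nitrogen atoms and two carbon atoms. C6-N4 and N9-C5 are ring bonds there, and the three groups stay on their atoms. The open questions are these: how long are the new bonds at the saddle point, how far has each one come, and which partner gives electrons?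

Take the geometry. The optimised structure has C6-N9 at 2.42 Å and N7-C5 at 2.12 Å at the transition state. Throughout, the bond orders are of Wiberg's kind, in the IAO basis and the charges are IAO charges, at B3LYP-D3(BJ)/def2-SVP. The new bonds carry a C6-N9 bond order of 0.16 at the transition state and an N7-C5 bond order of 0.27. The two drawn triple bonds show a C6-N4 bond order of 2.16 and an N9-C5 bond order of 2.62. How far is that on the way to the product? C6-N9 has made 11% of its change in bond order, and N7-C5 has made 19% of its change in bond order. The two forming bonds have made 15% of their change in bond order on average. Where between reactants and product does this place it? The saddle point is early. The path has a single stage.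

Which partner gives electrons? Among the frontier orbitals, the gap from the HOMO of partner A to the LUMO of partner B at B3LYP-D3(BJ)/def2-SVP, 4.8 eV, is smaller than the gap from the HOMO of partner B to the LUMO of partner A at B3LYP-D3(BJ)/def2-SVP, 10.3 eV. The direct answer comes from the charge on each partner. Partner A has given up 0.21 e of charge at the transition state, and partner B has taken up 0.21 e of charge at the transition state.

Now the height. For the energies, unless the sentence names something else, read every energy as electronic energy at ωB97M-V/def2-TZVP on geometries from B3LYP-D3(BJ)/def2-SVP in the gas phase and every barrier as measured from the separated molecules. The calculation finds a barrier that comes to -2.0 kcal/mol above the separated molecules, in electronic energy at ωB97M-V/def2-TZVP//B3LYP-D3(BJ)/def2-SVP in the gas phase. The second figure for this saddle point is a barrier that comes to 4.2 kcal/mol above the complex of the two partners, in electronic energy at ωB97M-V/def2-TZVP//B3LYP-D3(BJ)/def2-SVP in the gas phase. Counted from the separated molecules this barrier is negative: the two first bind to a complex 6.2 kcal/mol below them, and the saddle point still lies below where they started. Where does the step end? It closes with a reaction energy of -97.0 kcal/mol between the separate, relaxed molecules of the two sides, in electronic energy at ωB97M-V/def2-TZVP//B3LYP-D3(BJ)/def2-SVP in the gas phase.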